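`CC(=O)c1ccc([C:9]#[N+:5][CH-:8][C:3](C)=[CH2:6])cc1`

An aromatic ring with an acetyl group para to it sits on C9 in the step `CC(=O)c1ccc([C:9]#[N+:5][CH-:8][C:3](C)=[CH2:6])cc1>>CC(=O)c1ccc([C:9]2=[N:5][CH:8]=[C:3](C)[CH2:6]2)cc1`. C9 is triple-bonded to N5, which carries the formal positive charge. Next to N5 stands C8, with one hydrogen and the formal negative charge. C8 is bonded to C3, which bears a methyl group and a double bond to C6, a methylene end. As drawn, from left to right, this step is a 1,5-electrocyclisation of a C-vinyl nitrile ylide. The one bond drawn as new is C9-C6, and it joins the two ends of the chain. The product holds a five-membered ring. In the drawing, C9-N5 goes from a triple to a double bond, C3-C6 drops to a single bond and C8-C3 rises to a double bond. C8-N5 is drawn single on both sides.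

How long is the new bond at the saddle point, and how far has it come? How do the other bonds stand there? The optimised structure has a C9-C6 distance of 2.45 Å at the transition state, next to a C9-C6 distance of 1.51 Å at the product end of the path. Here the charges are IAO charges and the bond orders are of Wiberg's kind, in the IAO basis, at B3LYP-D3(BJ)/def2-SVP. C9-C6 has made 25% of its change in bond order at the transition state, with a bond order of 0.31 for C9-C6. Around the nitrogen, the calculation has a bond order of 1.86 for C9-N5 and a bond order of 1.41 for C8-N5. Along the vinyl part, it has a bond order of 1.29 for C8-C3 and a bond order of 1.56 for C3-C6. Do the two ends of the new bond change in charge on the way to the saddle point? One end is C9 with a charge of -0.02 e at the reactant end of the path, then C9 with a charge of 0.04 e at the transition state. The other end is C6 with a charge of -0.32 e at the reactant end of the path, then C6 with a charge of -0.34 e at the transition state. The saddle point is early, and along the path the bonds change in one stage.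

How high is the climb, and where does the step end? Unless something else is named, an energy here is a free energy (low modes after Grimme, 1 atm) at ωB97M-V/def2-TZVP on geometries from B3LYP-D3(BJ)/def2-SVP in the gas phase, and a barrier is counted from the minimum at the reactant end of the path. The calculation gives a 9.7 kcal/mol barrier in free energy (low modes after Grimme, 1 atm) above the minimum at the reactant end of the path at ωB97M-V/def2-TZVP//B3LYP-D3(BJ)/def2-SVP in the gas phase. The step closes with a -48.8 kcal/mol reaction energy in free energy (low modes after Grimme, 1 atm) between the minima at the two ends of the path at ωB97M-V/def2-TZVP//B3LYP-D3(BJ)/def2-SVP in the gas phase.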